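In `C[Se@:7](=[O:2])[CH2:6][CH2:1]c1ccncc1>>C[Se:7][OH:2].c1cc([CH:1]=[CH2:6])ccn1`, H1-O2 forms. H1-C1 breaks, and C6-Se7 breaks as well. The step drawn here, read from left to right, is a selenoxide syn elimination. The reactant `C[Se@:7](=[O:2])[CH2:6][CH2:1]c1ccncc1` is one neutral molecule, and no atom in it is drawn with a formal charge. Se7 carries three groups as drawn: a methyl group, O2 through a double bond, and the methylene carbon C6. The drawing also gives Se7 a defined configuration. C6 is bonded to Se7, to C1 and to two hydrogens. C1 is a second methylene carbon, and its four bonds go to C6, to H1, to one further hydrogen and to a pyridine ring. That ring has six ring atoms, one of them nitrogen, and the side chain stands para to the nitrogen. O2 carries no hydrogen in the reactant. The path of drawn bonds from H1 to O2 runs through C1, C6 and Se7. The methyl group and the pyridine ring take part in none of the bonds that change. One molecule gives two. In the selenium product `C[Se:7][OH:2]`, Se7 bears the methyl group and a single bond to O2, and O2 now bears the former H1. In the second product `[CH2:6]=[CH:1]c1ccncc1`, C1-C6 rises to a double bond, with C6 a terminal methylene carbon and C1 bearing one hydrogen and the pyridine ring. Counted from the reactant at its lowest located minimum; in this class one molecule passes through the saddle point; all at B3LYP-D3(BJ)/def2-SVP in the gas phase, the geometries and harmonic frequencies too. Added here is the change in zero-point energy, the energy that a molecule's vibrations keep even at absolute zero. 17.3 kcal/mol in electronic energy, 13.6 kcal/mol with zero-point energy: a correction of -3.7 kcal/mol. Four in five of 69 counted reactions of the class show a correction from -3.9 kcal/mol to -3.3 kcal/mol, median -3.6 kcal/mol. A margin of 0.3 kcal/mol around the electronic barrier less 3.6 kcal/mol took in at least four in five of these reactions: keep it for a further reaction. 17.3 kcal/mol less 3.6 kcal/mol leaves 13.7 kcal/mol; computed: 13.6 kcal/mol; the gap, 0.1 kcal/mol, lies inside the margin.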